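Two bonds have to be made in `CC[C:9](C)=[N+:1]=[N-:8].C1COC(C[C:5]#[CH:6])O1>>CC[C@:9]1(C)[N:1]=[N:8][C:5](CC2OCCO2)=[CH:6]1`: C9-C6 and N8-C5. We write them on the board and look at what else changes between the two sides. C9-N1 drops to a single bond. C6-C5, a triple bond on the left, is a double bond on the right. C9 carries a methyl and an ethyl group, C5 carries a methylene group that leads to a ring with two oxygens, and C6 keeps its hydrogen. Reading round the new ring we pass C9, N1, N8, C5 and C6, so the product holds a ring of five atoms.

The step drawn here, read from left to right, is a 1,3-dipolar cycloaddition of a diazo compound to an alkyne.

We locate the saddle point and the minima on both sides at B3LYP-D3(BJ)/def2-SVP, in the gas phase. At the saddle point the reacting atoms form a ring of five atoms. We hold those geometries as they are and take single points at PBE0-D3(BJ)/def2-SVP and then at ωB97M-V/def2-TZVP. How high is the climb to this saddle point at the level of the geometries? What happens to that number at each of the two other levels? And how far does the product lie from the reactants, level by level?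

Before any number goes up, we agree on a convention: unless something else is named, an energy here is an electronic energy at B3LYP-D3(BJ)/def2-SVP in the gas phase and a barrier is counted from the separated molecules.

We begin with the shifts. For the first single point, in electronic energy in the gas phase, the change from B3LYP-D3(BJ)/def2-SVP to PBE0-D3(BJ)/def2-SVP//B3LYP-D3(BJ)/def2-SVP moves the barrier, counted from the separated molecules, by 0.4 kcal/mol: the two values count as about the same. The second single point goes on the next line of the board, and here in electronic energy in the gas phase, the change from B3LYP-D3(BJ)/def2-SVP to ωB97M-V/def2-TZVP//B3LYP-D3(BJ)/def2-SVP raises the barrier, counted from the separated molecules, by 3.7 kcal/mol.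

Now the heights themselves, with the level of the geometries at the head of the list. The barrier in electronic energy above the separated molecules in the gas phase, always with the saddle point and the minima on both sides as optimised at B3LYP-D3(BJ)/def2-SVP, comes to 7.9 kcal/mol at B3LYP-D3(BJ)/def2-SVP, 7.5 kcal/mol at PBE0-D3(BJ)/def2-SVP and 11.6 kcal/mol at ωB97M-V/def2-TZVP.

For the reaction energies we keep the same order of levels. The first line on the board carries a reaction energy of -57.3 kcal/mol between the separate, relaxed molecules of the two sides, in electronic energy at B3LYP-D3(BJ)/def2-SVP in the gas phase. Beneath it we write a reaction energy of -65.6 kcal/mol between the separate, relaxed molecules of the two sides, in electronic energy at PBE0-D3(BJ)/def2-SVP//B3LYP-D3(BJ)/def2-SVP in the gas phase. The third line carries a reaction energy of -60.2 kcal/mol between the separate, relaxed molecules of the two sides, in electronic energy at ωB97M-V/def2-TZVP//B3LYP-D3(BJ)/def2-SVP in the gas phase.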